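`C/[N:6]=[N+:3](\C)[N-:2]C(=O)C(F)(F)F.C1CC1[CH:9]=[CH2:7]>>C[N:6]1[N:3](C)[N:2](C(=O)C(F)(F)F)[C@H:9](C2CC2)[CH2:7]1`

`C/[N:6]=[N+:3](\C)[N-:2]C(=O)C(F)(F)F.N#CC[CH:9]=[CH2:7]>>C[N:6]1[N:3](C)[N:2](C(=O)C(F)(F)F)[C@@H:9](CC#N)[CH2:7]1`

The two reactions shown share their class: either one, taken from left to right as drawn, is a 1,3-dipolar cycloaddition of an azimine to an alkene.

The cyclopropyl member and the cyanomethyl member start from the same azimine, a chain of three nitrogens. N6 bears a methyl group and is drawn double-bonded to N3; N3 bears the second methyl group and a positive charge; N2 bears a negative charge and the trifluoroacetyl group. Each alkene partner has the same reacting end as well: a terminal methylene carbon, C7, double-bonded to C9, which bears one hydrogen and one substituent. On the right-hand side of each reaction stands a single molecule, a saturated five-membered ring made up of N6, N3, N2, C9 and C7, with the formal charges gone. That ring has two bonds that the left-hand side lacks: N6-C7 forms and N2-C9 forms. N6-N3 drops to a single bond, and C7-C9 drops to a single bond. The one group that differs is the substituent on C9. In the cyclopropyl member it is a three-membered carbon ring, attached through one of its carbons straight to C9. In the cyanomethyl member it is a methylene carbon carrying a cyano group, with the methylene carbon on C9 and the cyano group one carbon away from C9. On both sides of each reaction the group sits directly on C9, one of the atoms whose bonds change.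

Two reaction energies within 1.0 kcal/mol of each other are too close to call; otherwise the more negative one is named as the lower; for both members the reaction energy is taken between the separate, relaxed molecules of the two sides, right-hand side less left-hand side; only the medium changes; the reaction energies stay electronic and at B3LYP-D3(BJ)/def2-SVP; structures are not part of the comparison: reactants and products are the gas-phase ones in both media.

For the reaction energy in the gas phase the calculation returns -45.8 kcal/mol for the cyclopropyl member and -47.3 kcal/mol for the cyanomethyl member; the two differ by 1.5 kcal/mol, with the cyanomethyl member the lower.

In a conductor-like polarizable continuum model of toluene the reaction energy of the cyclopropyl member is -42.0 kcal/mol and that of the cyanomethyl member -43.3 kcal/mol; the difference comes to 1.3 kcal/mol, and the lower value belongs to the cyanomethyl member.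

Subtracting the cyclopropyl member's reaction energy from the cyanomethyl member's gives the energy of a formal exchange: the cyanomethyl member's reaction forwards, the cyclopropyl member's backwards.

Between the gas phase and the conductor-like model of toluene the shifts in reaction energy are +3.8 kcal/mol for the cyclopropyl member, +4.0 kcal/mol for the cyanomethyl member; the difference reads -1.5 kcal/mol in the gas phase and -1.3 kcal/mol in the conductor-like model of toluene and so changes by 0.2 kcal/mol.

For 300 counted pairs from 222 reactions of the class, a reaction energy shifts by 3.3 kcal/mol in the median, a difference by 0.5 kcal/mol (sizes only); eight in ten differences change by 0.9 kcal/mol at most; a lower member can be named in the gas phase in 235 pairs: in the conductor-like model of toluene the same member is lower in 218, the other in none, and the call is too close in 17; this pair is one of the pairs counted for the class.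

On a further pair from this class, the difference in the gas phase is kept as the estimate in the conductor-like model of toluene, with 0.9 kcal/mol either way covering eight cases out of ten; the lower member stays the lower in 218 of 235 pairs that can be ranked; single reaction energies are shifted at least twice as much, 3.3 kcal/mol against 0.5 kcal/mol in the median; what is measured is the change of medium, not the error of the continuum model.

Held against that rule, this pair's difference changes by 0.2 kcal/mol, within the rule's 0.9 kcal/mol; and the cyanomethyl member keeps the lower reaction energy from the gas phase to the conductor-like model of toluene.

How often such an estimate holds was counted on some computed cases of the class; for further cases it may hold less often.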